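`O=c1o[cH:6][c:7](C(F)(F)F)[cH:1][cH:4]1.FC(F)[C:9]#[CH:3]>>O=C1O[C@H:6]2[C:7](C(F)(F)F)=[CH:1][C@@H:4]1[C:9](C(F)F)=[CH:3]2`

`O=c1o[cH:6][c:7](C(F)(F)F)[cH:1][cH:4]1.CC(C)(C)[C:9]#[CH:3]>>CC(C)(C)[C:9]1=[CH:3][C@H:6]2OC(=O)[C@@H:4]1[CH:1]=[C:7]2C(F)(F)F`

One class holds both reactions shown: taken from left to right as drawn, either one is a Diels-Alder reaction of a 2-pyrone with an alkyne.

The single change between the two structures is one group on the alkyne: a difluoromethyl group in the difluoromethyl member, a tert-butyl group in the tert-butyl member. On the left-hand side of each reaction stand two molecules. One is shared by both members, a pyrone with a trifluoromethyl group on C7; going round its ring from the carbonyl carbon, the atoms are C4, C1, C7, C6 and the ring oxygen. The other is a terminal alkyne, with the changed group on C9 and a hydrogen on C3. On the right-hand side stands one molecule, a bicyclic lactone: a six-membered carbon ring spanned by a two-atom bridge of the ring oxygen and the carbonyl carbon. Two bonds form, in both members alike: C4-C9 and C6-C3. No bond between two atoms is gone as drawn. C9-C3, a triple bond on the left, is a double bond on the right. C1-C7 rises to a double bond. C4-C1 and C7-C6 each drop to a single bond. The changed group sits directly on C9 on both sides, on an atom whose bonds change. On the left, C9 is an alkyne carbon; on the right, it is a ring carbon, joined to C4 by the new bond and to C3 by the double bond.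

Which member has the lower, that is the more negative, reaction energy is said only for differences above 1.0 kcal/mol; in the solvent model no structure is relaxed again: reactants and products stand as optimised in the gas phase; one definition serves both members: right-hand side less left-hand side, taken between the separate, relaxed molecules of the two sides; the four reaction energies are electronic energies, computed at B3LYP-D3(BJ)/def2-SVP.

In the gas phase the difluoromethyl member shows a reaction energy of -43.6 kcal/mol, the tert-butyl member one of -39.8 kcal/mol: the difluoromethyl member is lower in reaction energy by 3.8 kcal/mol.

The difluoromethyl member has a reaction energy of -42.9 kcal/mol in a conductor-like polarizable continuum model of acetonitrile, the tert-butyl member one of -38.5 kcal/mol; the difluoromethyl member's reaction energy is the lower of the two, by 4.4 kcal/mol.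

The difference, the tert-butyl member's reaction energy less the difluoromethyl member's, is itself a reaction energy: that of a formal exchange, the tert-butyl member's reaction run forwards and the difluoromethyl member's run backwards.

Putting the conductor-like model of acetonitrile in place of the gas phase shifts the difluoromethyl member's reaction energy by +0.7 kcal/mol and the tert-butyl member's by +1.3 kcal/mol; that takes the difference from +3.8 kcal/mol to +4.4 kcal/mol: a change of 0.6 kcal/mol.

Within the class (533 counted pairs from 315 reactions), signs aside, the median is 2.0 kcal/mol for a reaction energy's shift and 0.5 kcal/mol for a difference's change, and 0.9 kcal/mol bounds the change in eight pairs out of ten; a lower member can be named in the gas phase in 414 pairs: in the conductor-like model of acetonitrile the same member is lower in 383, the other in none, and the call is too close in 31; this pair was itself counted.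

Looking ahead to the next pair of this class, the difference in the conductor-like model of acetonitrile can be put equal to the one in the gas phase, a rule that is off by 0.9 kcal/mol or less eight times out of ten; the ranking is kept in 383 of 414 ranked pairs; one reaction energy alone shifts by 2.0 kcal/mol in the median, at least double the 0.5 kcal/mol of a difference; the 0.9 kcal/mol reflects how the differences scatter, not how accurate the continuum model is.

Carried over unchanged, this pair's difference would be off by 0.6 kcal/mol, within the 0.9 kcal/mol allowed; the difluoromethyl member stays the lower member, in the gas phase and in the conductor-like model of acetonitrile.

How often such an estimate holds was counted on some computed cases of the class; for further cases it may hold less often.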